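The forecaster pictured a cheletropic extrusion of carbon monoxide from a five-membered ring with two adjacent carbonyl groups.

The ring of `C[C:5]1=[C:3]([Si](C)(C)C)[C:7](=O)[C:2](=[O:6])[N:1]1C` holds one nitrogen and four carbons. C2 carries O6 and stands between N1 and C7. C3 bears the trimethylsilyl group and C5 bears a methyl group. N1-C2 and C2-C7 break, and C2 leaves with O6 as carbon monoxide. C2-O6 rises to a triple bond, N1-C5 rises to a double bond, C3-C5 drops to a single bond, and C7-C3 rises to a double bond. What stays behind is the open chain `C/N=C(\C)C(=C=O)[Si](C)(C)C`.

How high should the pass be? The forecaster reasoned that two bonds to one carbon had to go and that a cumulene had to form. It expected this to cost energy. It also expected the weak bond between the two acyl carbons to bring the barrier somewhat below that of hydrocarbon analogues. The silyl group should stabilize the ketene and lower the barrier as well. The forecaster argued that the lone pair on nitrogen would be released into a neutral imine. It concluded that the fragments would be reasonably comfortable.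

Which bond should stretch the furthest? The forecaster reasoned that the bond between the two carbonyl carbons would be intrinsically weak. It expected C2-C7 to be the most stretched bond at the transition state. N1-C2 should keep partial double-bond character from the amide carbonyl and resist elongation. The forecaster thought that nitrogen would go on donating into the departing carbonyl.

Where on the path should the transition state stand? The forecaster assumed that one bond would be far gone and that the other would be largely intact. It judged that the imine and ketene geometries would be only partly formed. It concluded that the transition state would be central.

Now to the calculation and its terms: unless something else is named, an energy here is a free energy (harmonic, 1 atm) at ωB97M-V/def2-TZVP on geometries from B3LYP-D3(BJ)/def2-SVP in the gas phase, and a barrier is counted from the minimum at the reactant end of the path. What does the whole step cost from one end to the other? The calculation arrives at a reaction energy in free energy (harmonic, 1 atm) between the minima at the two ends of the path at ωB97M-V/def2-TZVP//B3LYP-D3(BJ)/def2-SVP in the gas phase that comes to 18.2 kcal/mol.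

And how high is the pass? With the saddle point and the minima on both sides kept as optimised at B3LYP-D3(BJ)/def2-SVP, the barrier in free energy (harmonic, 1 atm) above the minimum at the reactant end of the path in the gas phase comes to 41.9 kcal/mol at B3LYP-D3(BJ)/def2-SVP, 37.0 kcal/mol at B3LYP-D3(BJ)/def2-TZVP, 39.1 kcal/mol at M06-2X/def2-TZVP, 48.3 kcal/mol at ωB97X-D/def2-SVP and 39.7 kcal/mol at ωB97M-V/def2-TZVP. The blind forecast of 31.0 kcal/mol for the barrier in free energy (harmonic, 1 atm) above the minimum at the reactant end of the path at ωB97M-V/def2-TZVP//B3LYP-D3(BJ)/def2-SVP in the gas phase lies 8.7 kcal/mol under the calculated value.

How long are the breaking bonds at the saddle point? Take the bond to nitrogen. The optimised reactant has N1-C2 measuring 1.39 Å at the reactant end of the path. The saddle point has N1-C2 measuring 2.01 Å at the transition state. As to that distance, the forecast of 1.72 Å for N1-C2 is 0.29 Å shorter than the calculated value.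

Now the bond between the two carbonyl carbons. The optimised reactant shows C2-C7 measuring 1.57 Å at the reactant end of the path, and the saddle point shows C2-C7 measuring 2.30 Å at the transition state. The forecast of 2.15 Å for C2-C7 is 0.15 Å shorter than the calculated value and counts as a hit.

What happens to the charge on the carbon that leaves? For the terms used from here on, by bond order is meant the Wiberg bond order in the IAO basis, by charge the IAO charge, at B3LYP-D3(BJ)/def2-SVP. The computed structures place a charge of 0.38 e on C2 at the reactant end of the path and a charge of 0.16 e on C2 at the transition state. The ring neighbour has a charge of 0.31 e on C7 at the reactant end of the path and a charge of 0.44 e on C7 at the transition state.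

How far have the bonds come at the saddle point? Along the path the bonds change in one stage. The bond order of C2-C7 at the transition state, 0.23, is smaller than that of N1-C2, 0.38. On the chain that stays behind, the saddle point shows N1-C5 with a bond order of 1.67 at the transition state, C7-C3 with a bond order of 1.52 and C3-C5 with a bond order of 1.14. The departing carbon monoxide has C2-O6 with a bond order of 2.28. N1-C2 has made 68% of its change in bond order, and C2-C7 has made 74% of its change in bond order. N1-C2, which the forecaster expected to be largely intact, is thus further broken than forecast. On average the two breaking bonds stand at 71% of their change in bond order. The blind forecast that the transition state would be central does not hold: this is a late transition state.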